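Picture yourself with only the drawing of `CC(=O)O[c:5]1[cH:8][cH:10][c:9]([O:2][CH2:6][CH:7]=[CH2:11])[cH:1][cH:3]1` and its product `CC(=O)O[C:5]1=[CH:8][C@H:10]([CH2:11][CH:7]=[CH2:6])[C:9](=[O:2])[CH:1]=[CH:3]1` in front of you. The forecaster thought at once of an allyl group that moves from oxygen to the ring carbon next to the one that bears the oxygen. The drawn structures say as much. O2-C6 breaks, C10-C11 forms, the allyl double bond shifts from C7-C11 to C6-C7, and the six atoms O2, C6, C7, C11, C10 and C9 make up the loop in which this happens. The benzene ring of the ether ends as a cyclohexadienone with its carbonyl group at C9. The acetate group stands on C5, opposite C9 in the ring.

How high did the forecaster put the barrier? The forecaster reasoned that the ring gives up its special stabilisation on the way to the dienone, and that the new carbonyl bond would repay this cost only in part. It expected the barrier to lie above that of an aliphatic allyl vinyl ether for this reason. The forecaster judged the acetate group to be a mild substituent, and it expected from it only a slight lowering of the barrier.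

What of the geometry? The forecaster argued that the cost of the ring would be paid along the way while the gain from the carbonyl bond would arrive towards the end. Both partial bonds should therefore be long, in the forecaster's view, with the two of them in balance. The saddle point was expected to lie near the middle of the path, and the forecaster called it central.

Now turn to the calculation, bond by bond. The saddle point has the shape of a chair and shows a single imaginary frequency of 366i cm-1. Look at the new carbon-carbon contact: the optimised structure has C10-C11 measuring 2.21 Å at the transition state. On this distance, the forecast of 2.20 Å for C10-C11 was 0.01 Å too short, which counts as a hit. The carbon-oxygen bond comes next, and you find O2-C6 measuring 2.15 Å. The forecast of 2.15 Å for O2-C6 was exactly right, which counts as a hit.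

How far have the two bonds come? A word on the yardstick: the charges are IAO charges and the bond orders are of Wiberg's kind, in the IAO basis, at B3LYP-D3(BJ)/def2-SVP. By that yardstick O2-C6 stands at 71% of its change in bond order at the transition state, and C10-C11 stands at 39% of its change in bond order. You can also note that on average the two forming and breaking bonds stand at 55% of their change in bond order. As for where the saddle point sits, the blind forecast that the transition state would be central holds: the transition state is central.

That leaves the energy, and you need its convention: what follows is electronic energy at M06-2X/def2-TZVP on geometries from B3LYP-D3(BJ)/def2-SVP in the gas phase wherever nothing else is named, with each barrier counted from the minimum at the reactant end of the path. From ether to dienone the calculation gives a 13.6 kcal/mol reaction energy in electronic energy between the minima at the two ends of the path at M06-2X/def2-TZVP//B3LYP-D3(BJ)/def2-SVP in the gas phase. The climb to the chair comes out as a barrier of 40.1 kcal/mol in electronic energy above the minimum at the reactant end of the path at M06-2X/def2-TZVP//B3LYP-D3(BJ)/def2-SVP in the gas phase. Concerning that height, the blind forecast of 32.0 kcal/mol for the barrier in electronic energy above the minimum at the reactant end of the path at M06-2X/def2-TZVP//B3LYP-D3(BJ)/def2-SVP in the gas phase was 8.1 kcal/mol too low.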